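Read as drawn, the reaction `[CH:7]#[N+:5][CH2-:3].C/[CH:2]=[CH:1]/C(F)(F)F>>C[C@H:2]1[CH2:3][N:5]=[CH:7][C@@H:1]1C(F)(F)F` places a trifluoromethyl group on C1 and a methyl group on C2, the two carbons of the alkene, and each of these carbons also carries one hydrogen. The step drawn here, read from left to right, is a 1,3-dipolar cycloaddition of a nitrile ylide to an alkene.

The nitrile ylide `[CH:7]#[N+:5][CH2-:3]` is a chain of three heavy atoms. C7 carries one hydrogen and a triple bond to the nitrogen N5; N5, with a formal positive charge, is singly bonded to C3, a methylene end with a formal negative charge. Hydrogen is the only substituent on either end of this chain. The alkene `C/[CH:2]=[CH:1]/C(F)(F)F` is drawn with its methyl and trifluoromethyl groups trans across the double bond.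

Both ends of the ylide react in the same step, and two bonds form. C7-C1 forms, joining the hydrogen-bearing carbon of the ylide to the carbon with the trifluoromethyl group. C3-C2 forms, joining the methylene end to the carbon with the methyl group. C1-C2 drops to a single bond. Every atom of the two partners stays in the product, as nothing is lost in this step.

The product `C[C@H:2]1[CH2:3][N:5]=[CH:7][C@@H:1]1C(F)(F)F` is a five-membered ring of C1, C2, C3, N5 and C7, and it carries no formal charges. Its two new carbon-carbon bonds close that ring, and a carbon-nitrogen double bond stands where the ylide has its triple bond. C1 and C2 are now neighbouring stereocentres, each bearing one hydrogen and its original group.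

Electronic energies in the gas phase, barriers from the separated molecules; both levels on geometries from B3LYP-D3(BJ)/def2-SVP. At B3LYP-D3(BJ)/def2-SVP this step's barrier is 2.9 kcal/mol, at ωB97M-V/def2-TZVP 5.7 kcal/mol: a move by +2.8 kcal/mol. Of its class 102 steps are computed alike: for them that move has a median of +2.7 kcal/mol, and eight of ten lie between +2.2 kcal/mol and +3.2 kcal/mol: this step lies inside that span. Add the class's median to a barrier at B3LYP-D3(BJ)/def2-SVP: in eight of ten or more of these steps the sum lay within 0.5 kcal/mol of the barrier at ωB97M-V/def2-TZVP; on a next step of the class allow for as much. This step's own sum, 5.6 kcal/mol, misses its barrier at ωB97M-V/def2-TZVP by 0.1 kcal/mol: within the allowance.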